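In `C[N+:5](=[CH2:6])[N-:7]C(=O)C(F)(F)F.c1coc([C:1]#[CH:9])c1>>C[N:5]1[CH2:6][C:1](c2ccco2)=[CH:9][N:7]1C(=O)C(F)(F)F`, the bonds that have to be made are C6-C1 and N7-C9. Neither partner has a bond that has to break outright: C6-N5 drops to a single bond, and C1-C9 drops to a double bond. As drawn, from left to right, this step is a 1,3-dipolar cycloaddition of an azomethine imine to an alkyne.

What is the azomethine imine? It is `[CH2:6]=[N+:5](C)[N-:7]C(=O)C(F)(F)F`, and its reacting part is a chain of three atoms: C6, N5 and N7. C6 is a methylene end, joined by a double bond to N5. N5 carries a methyl group and a formal positive charge. N7, joined to N5 by a single bond, carries a formal negative charge and a trifluoroacetyl group, whose carbonyl carbon stands directly on N7.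

What is the alkyne? It is `[CH:9]#[C:1]c1ccco1`, with a triple bond between C1 and C9. C9 is the terminal carbon and bears one hydrogen. C1 bears a furan ring, joined through the ring carbon next to the ring oxygen.

What does the product look like? It is `CN1CC(c2ccco2)=CN1C(=O)C(F)(F)F`, a neutral molecule with no formal charge on either nitrogen. It contains a new five-membered ring.

Which end of the chain meets which end of the alkyne? The methylene carbon C6 meets C1, the carbon with the furan ring. N7, with its trifluoroacetyl group, meets C9, the carbon with the hydrogen. The methyl group on N5 now stands on a ring nitrogen next to C6.

The energies are electronic, in the gas phase; both levels are run on one set of geometries, from B3LYP-D3(BJ)/def2-SVP; by reaction energy is meant the difference between the separate, relaxed molecules of the two sides. This step's reaction energy reads -64.3 kcal/mol at B3LYP-D3(BJ)/def2-SVP and -61.5 kcal/mol at ωB97M-V/def2-TZVP; that is a shift of +2.8 kcal/mol. Within the class, over 448 counted steps, the shift has its median at +1.9 kcal/mol; +0.8 kcal/mol to +3.0 kcal/mol holds eight of ten; this step is among those counted and lies inside that span. Given a further step of the class, add 1.9 kcal/mol to its reaction energy at B3LYP-D3(BJ)/def2-SVP to estimate the one at ωB97M-V/def2-TZVP, with a margin of 1.1 kcal/mol (how far that span reaches from its median); the margin is on the shift between the two levels alone, not on how accurate either level is; 1.1 kcal/mol of margin on a median of 1.9 kcal/mol is more than half: what carries to a further step is the direction of the shift more than its size. For this step the rule yields -64.3 kcal/mol plus 1.9 kcal/mol, that is -62.4 kcal/mol; at ωB97M-V/def2-TZVP the calculation gives -61.5 kcal/mol, 0.9 kcal/mol away, inside the margin; without the median shift the two values lie 2.8 kcal/mol apart.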